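`CO[C:5]1=[CH:6][CH:3]=[CH:9]C1.N#C[C:2]#[CH:4]`

A methoxy group on C5, a cyano group on C2, and one hydrogen each on C6, C3, C9 and C4: that is what the reacting atoms carry in `CO[C:5]1=[CH:6][CH:3]=[CH:9]C1.N#C[C:2]#[CH:4]>>CO[C@@:5]12C[C@@H:9]([CH:3]=[CH:6]1)[CH:4]=[C:2]2C#N`. As drawn, from left to right, this step is a Diels-Alder reaction with an alkyne as the dienophile. The diene partner is a five-membered carbon ring, a cyclopentadiene: C5, C6, C3 and C9 in a row, closed by an unlabelled methylene carbon that links C9 back to C5. Its two double bonds are C5-C6 and C3-C9, with the single bond C6-C3 between them. So the methoxy group stands on one end of the diene, on a carbon with no hydrogen, and the methylene carbon is bonded to both ends, C5 and C9. The alkyne has C2 and C4 joined by a triple bond; C2 carries the cyano group, and C4 is the terminal carbon with its hydrogen. Two bonds form. The new bond C5-C2 joins the two carbons that carry substituents, methoxy carbon to cyano carbon; the new bond C9-C4 joins two carbons that each carry a hydrogen. At the saddle point the reacting atoms form a ring of six atoms. In the diene part, C5-C6 drops to a single bond, C3-C9 drops to a single bond, and C6-C3 rises to a double bond. C2-C4, a triple bond in the alkyne, is a double bond in the product. The product is bicyclic: a new six-membered ring of C5, C6, C3, C9, C4 and C2 holds the double bonds C6-C3 and C2-C4, and the methylene carbon bridges it from C5 to C9. C5 now bears the methoxy group, the methylene carbon, C6 and C2; C9 bears its hydrogen, the methylene carbon, C3 and C4. Gas phase, electronic energies, barriers from the separated molecules; the geometries come from B3LYP-D3(BJ)/def2-SVP. At M06-2X/def2-TZVP this step's barrier is 12.6 kcal/mol, at ωB97M-V/def2-TZVP 13.3 kcal/mol: a move by +0.7 kcal/mol. Eight of ten of the 78 steps of its class computed alike show a move between -0.5 kcal/mol and +0.7 kcal/mol, with a median of +0.1 kcal/mol: this step lies at the upper edge of that span. The class's median move, +0.1 kcal/mol, is small: what counts on a next step of this class computed alike is the allowance: the barrier at M06-2X/def2-TZVP with the median added came within 0.6 kcal/mol of the barrier at ωB97M-V/def2-TZVP in eight of ten or more of these steps. This step's own sum, 12.7 kcal/mol, misses its barrier at ωB97M-V/def2-TZVP by 0.6 kcal/mol: within the allowance; with nothing added the two barriers lie 0.7 kcal/mol apart; this step is one of the 78 steps counted.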